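We begin at the whiteboard with the frontier orbitals of the two molecules in this step, `[CH2:7]=[O+:6][O-:5].CC(C)C[CH:8]=[CH2:3]>>CC(C)C[C@@H:8]1[CH2:7][O:6][O:5][CH2:3]1`. Partner A is `[CH2:7]=[O+:6][O-:5]`, which bears O5, O6 and C7, and partner B is `[CH2:3]=[CH:8]CC(C)C`, which bears C3 and C8. In the calculation, partner A has the HOMO of partner A at -6.7 eV at B3LYP-D3(BJ)/def2-SVP and the LUMO of partner A at -2.6 eV at B3LYP-D3(BJ)/def2-SVP. Partner B has the HOMO of partner B at -7.0 eV at B3LYP-D3(BJ)/def2-SVP and the LUMO of partner B at 0.3 eV at B3LYP-D3(BJ)/def2-SVP. Which pairing of a filled orbital with an empty one lies closer? Here the gap from the HOMO of partner B to the LUMO of partner A at B3LYP-D3(BJ)/def2-SVP, 4.4 eV, is smaller than the gap from the HOMO of partner A to the LUMO of partner B at B3LYP-D3(BJ)/def2-SVP, 7.1 eV.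

As drawn, from left to right, this step is a 1,3-dipolar cycloaddition of a carbonyl oxide to an alkene.

Now let us read the drawing. The product carries a five-membered ring of three carbons and two oxygens, with the two oxygens bonded to each other. Two bonds form: C7-C8 and O5-C3. C7-O6 drops to a single bond, and C8-C3 drops to a single bond. The isobutyl group stands on C8, while C3 is a bare methylene end. So the questions on the board are these. Do the two new bonds form in step, or does one run ahead of the other? And where between the reactants and the ring does the saddle point lie?

The optimised saddle point has the endo shape, and it shows lengths of 2.44 Å for C7-C8 and 2.42 Å for O5-C3 at the transition state. For comparison, the finished ring has C7-C8 measuring 1.55 Å at the product end of the path and O5-C3 measuring 1.42 Å.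

Next we want a measure of progress, and by bond order is meant the Wiberg bond order in the IAO basis, by charge the IAO charge, at B3LYP-D3(BJ)/def2-SVP. The saddle point carries a C7-C8 bond order of 0.21 at the transition state and an O5-C3 bond order of 0.19. What of the two bonds drawn double in the reactants? There we find a C7-O6 bond order of 1.43 at the transition state and a C8-C3 bond order of 1.73. As a share of the whole change, C7-C8 stands at 17% of its change in bond order, and O5-C3 stands at 15% of its change in bond order. C7-C8 and O5-C3 are about equally far along at the transition state, with a synchronicity of 0.94 at the transition state. As for its place on the path, the saddle point is early.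

We can turn to energies now: barriers are counted from the separated molecules; unless something else is named they are given in electronic energy, in the gas phase, at ωB97M-V/def2-TZVP//B3LYP-D3(BJ)/def2-SVP. What does it cost to bend each partner into shape? We see that the electronic distortion energy of partner A at B3LYP-D3(BJ)/def2-SVP in the gas phase, 3.4 kcal/mol, is larger than that of partner B, 2.0 kcal/mol. And once they are bent, how do the two partners interact? The calculation has an electronic interaction energy of -9.9 kcal/mol between the two distorted partners at the transition state at B3LYP-D3(BJ)/def2-SVP in the gas phase.

How high is the barrier, then? For the step we obtain a -1.3 kcal/mol barrier in electronic energy above the separated molecules at ωB97M-V/def2-TZVP//B3LYP-D3(BJ)/def2-SVP in the gas phase. The step itself has a 2.7 kcal/mol barrier in electronic energy above the complex of the two partners at ωB97M-V/def2-TZVP//B3LYP-D3(BJ)/def2-SVP in the gas phase.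

The minus sign means that the saddle point lies below the separated molecules, which first bind to a complex 4.0 kcal/mol below them.

Where does the path end? The ring closes with a -69.8 kcal/mol reaction energy in electronic energy between the separate, relaxed molecules of the two sides at ωB97M-V/def2-TZVP//B3LYP-D3(BJ)/def2-SVP in the gas phase.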